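Bonds to sort out in `CC[O:5][C:9]1(COC(=O)OC)[N:8]=[N:4]1>>CC[O:5][C:9]COC(=O)OC.[N:8]#[N:4]`: C9-N8 and C9-N4 break, and no new pair of atoms gets joined. The step drawn here, read from left to right, is a loss of dinitrogen from a diazirine to a carbene. The reactant, `CC[O:5][C:9]1(COC(=O)OC)[N:8]=[N:4]1`, has a three-membered ring of C9, N8 and N4, with a double bond between N8 and N4. C9 is the ring's one carbon. Outside the ring it carries the ethoxy group through O5, and it also carries a methylene group. That methylene leads through an oxygen to a carbonate carbon, and the carbonate's other single-bonded oxygen bears a methyl group. The two nitrogens bear nothing beyond the ring. The bond N8-N4 goes from the drawn double bond to a triple bond. Two separate molecules come out. `[N:8]#[N:4]` is dinitrogen, made of N8 and N4 alone. `CC[O:5][C:9]COC(=O)OC` is the carbene: the ring is gone, and C9 now bears just two substituents, O5 and the methylene carbon. The geometries come from B3LYP-D3(BJ)/def2-SVP; the barriers, electronic energies in the gas phase, count from the reactant at its lowest located minimum. At M06-2X/def2-TZVP this step's barrier is 29.2 kcal/mol, at ωB97M-V/def2-TZVP 26.9 kcal/mol: a move by -2.3 kcal/mol. The median move among 106 steps of its class computed alike is -2.1 kcal/mol; eight of ten are found in the span from -2.4 kcal/mol to -1.8 kcal/mol: this step lies inside that span. For a next step computed alike, put the ωB97M-V/def2-TZVP barrier at the M06-2X/def2-TZVP barrier plus the class's median, allowance 0.3 kcal/mol: in the class itself that held for eight of ten or more of the steps. Left as it stands, this step's 29.2 kcal/mol at M06-2X/def2-TZVP lies 2.3 kcal/mol from its barrier at ωB97M-V/def2-TZVP; the sum with the median, 27.1 kcal/mol, is 0.2 kcal/mol off, within the allowance. This step belongs to the 106 steps counted.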